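`O=[C:6]1[CH2:2][C@H:3](c2ccc(Br)cc2)[O:7]1>>O=[C:6]=[O:7].Brc1ccc([CH:3]=[CH2:2])cc1`

`O=[C:6]1[CH2:2][C@H:3](c2ccc(C(F)(F)F)cc2)[O:7]1>>O=[C:6]=[O:7].FC(F)(F)c1ccc([CH:3]=[CH2:2])cc1`

As drawn, from left to right, either reaction is a loss of carbon dioxide from a beta-lactone ([2+2] cycloreversion to an alkene).

Same in both members: a four-membered ring made of C6, C2, C3 and O7. C6 is the carbonyl carbon, carrying an oxygen outside the ring and bonded to the ring oxygen O7, so the ring is a cyclic ester. C2 is a methylene carbon between C6 and C3. C3 carries one hydrogen and an aryl ring, closes the ring through O7, and is drawn as a stereocentre.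

For the 4-bromophenyl member and the 4-(trifluoromethyl)phenyl member alike, two ring bonds break, C2-C6 and C3-O7, and no bond joins atoms that were apart. The other two ring bonds change as well: C2-C3 rises to a double bond, and O7-C6 rises to a double bond. The ring splits across into two fragments. One product is carbon dioxide, holding C6, O7 and the carbonyl oxygen. The other is an alkene, with C2 as its methylene end and C3 as the carbon bearing the aryl ring; C3 is no longer a stereocentre there.

The one change between the members is the group para to C3 on the aryl ring: a bromine atom in the 4-bromophenyl member, a trifluoromethyl group in the 4-(trifluoromethyl)phenyl member. It stands on no atom whose bonds change, and on no neighbour of one. Its place is further off, on the ring carbon across from the one bonded to C3, and it stays there in the alkene.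

Every barrier below is an electronic energy in the gas phase; both levels use one set of geometries, optimised at B3LYP-D3(BJ)/def2-SVP; no lower barrier is named where the two lie within 1.0 kcal/mol; the two barriers have the same kind of zero: the reactant at its lowest located minimum.

At M06-2X/def2-TZVP, the 4-bromophenyl member has a barrier of 39.6 kcal/mol and the 4-(trifluoromethyl)phenyl member one of 41.4 kcal/mol; the 4-bromophenyl member's is the lower by 1.8 kcal/mol.

At ωB97M-V/def2-TZVP the calculation gives 39.2 kcal/mol for the 4-bromophenyl member and 40.7 kcal/mol for the 4-(trifluoromethyl)phenyl member; between the two lies a gap of 1.5 kcal/mol, the 4-bromophenyl member being the lower.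

The change from M06-2X/def2-TZVP to ωB97M-V/def2-TZVP moves the 4-bromophenyl member's barrier by -0.4 kcal/mol and the 4-(trifluoromethyl)phenyl member's by -0.7 kcal/mol; the gap between the two, counted as the 4-(trifluoromethyl)phenyl member's barrier less the 4-bromophenyl member's, changes from +1.8 kcal/mol to +1.5 kcal/mol, by 0.3 kcal/mol.

With 196 pairs of 106 reactions of this class counted, the sizes of the moves have these medians: 0.6 kcal/mol for a barrier, 0.3 kcal/mol for a gap; for eight of ten gaps the move is 0.5 kcal/mol or less; of the 145 pairs whose gap is called at M06-2X/def2-TZVP, the order at ωB97M-V/def2-TZVP is the same in 139, the reverse in none and too close to call in 6; the count takes in this pair too.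

For a further pair of this class, carry the gap over from M06-2X/def2-TZVP to ωB97M-V/def2-TZVP unchanged and allow 0.5 kcal/mol, which covers eight cases of ten; a barrier by itself moves by 0.6 kcal/mol in the median, at least twice as far as a gap (0.3 kcal/mol); how true either level is lies outside these numbers.

For this pair the gap's move is 0.3 kcal/mol: within the 0.5 kcal/mol that covers eight cases of ten; the pair's order holds: the 4-bromophenyl member has the lower barrier at M06-2X/def2-TZVP and at ωB97M-V/def2-TZVP.

How often such an estimate holds was counted on some computed cases of the class; for further cases it may hold less often.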